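The forecaster could see the structures, the bonds that change, the level and the medium. It could see no number from the calculation, neither an energy nor a length.

The step as drawn is `Fc1cccc([NH2+:9][BH3-:4])c1.C1CC1[N:2]=[CH2:6]>>Fc1cccc([NH:9][BH2:4])c1.C1CC1[NH:2][CH3:6]`. The step drawn here, read from left to right, is a transfer of two hydrogens from an amine borane to an imine. Partner A is `[BH3-:4][NH2+:9]c1cccc(F)c1`, which bears B4, H4, H9 and N9, and partner B is `[CH2:6]=[N:2]C1CC1`, which bears N2 and C6.

What can be read off the drawing? In partner A, N9 carries H9 and a ring of six carbons with a fluorine in the meta position, and B4 carries H4. In partner B, N2 is doubly bound to the methylene carbon C6, and a cyclopropyl group stands on N2. The bonds H9-N2 and H4-C6 form, H9-N9 and B4-H4 break, and C6-N2 drops to a single bond.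

How hard should this be? The forecaster reasoned that the aryl ring on N9 would conjugate with boron in the product and pull the barrier down. It reasoned that the meta fluorine would make the proton on N9 more acidic. Delivery of the hydride to the unsubstituted C6 was thought to be unhindered. The forecaster concluded that these groups should make the step easier, and it guessed a figure for the barrier.

What should the saddle point look like? The forecaster expected B4-H4 to be stretched from its normal length. It expected H4-C6 to be still long. The forecaster pictured both bonds roughly midway between formed and broken, and it judged the transition state to be central.

Now the calculation. Its saddle point has a single imaginary frequency of 1176i cm-1, and the path has a single stage. Two bonds carry that motion: H9-N9 makes up 51% of the stretching of the four forming and breaking bonds in the imaginary mode, and H9-N2 makes up 40% of the stretching of the four forming and breaking bonds in the imaginary mode.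

How high is the pass? Unless the sentence names something else, read every energy as electronic energy at M06-2X/def2-TZVP on geometries from B3LYP-D3(BJ)/def2-SVP in the gas phase and every barrier as measured from the separated molecules. With the saddle point and the minima on both sides kept as optimised at B3LYP-D3(BJ)/def2-SVP, the barrier in electronic energy above the separated molecules in the gas phase comes to 2.1 kcal/mol at B3LYP-D3(BJ)/def2-SVP, 13.4 kcal/mol at B3LYP/6-31G(d), 4.2 kcal/mol at PBE0-D3(BJ)/def2-TZVP, 8.6 kcal/mol at ωB97X-D/def2-TZVP and 9.3 kcal/mol at M06-2X/def2-TZVP. The blind forecast of 21.0 kcal/mol for the barrier in electronic energy above the separated molecules at M06-2X/def2-TZVP//B3LYP-D3(BJ)/def2-SVP in the gas phase proved 11.7 kcal/mol too high.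

What does the whole step release? The calculation arrives at a reaction energy that comes to -35.4 kcal/mol in electronic energy between the separate, relaxed molecules of the two sides at M06-2X/def2-TZVP//B3LYP-D3(BJ)/def2-SVP in the gas phase.

What goes into the climb at the saddle point? The 33.1 kcal/mol of electronic energy to distort partner A, the 4.7 kcal/mol of electronic energy to distort partner B and the electronic interaction energy of -35.7 kcal/mol between them add up to the barrier of 2.1 kcal/mol in electronic energy above the separated molecules at B3LYP-D3(BJ)/def2-SVP in the gas phase. The frontier orbitals of the two partners offer a further view of the encounter: the gap from the HOMO of partner A to the LUMO of partner B at B3LYP-D3(BJ)/def2-SVP, 7.0 eV, is larger than the gap from the HOMO of partner B to the LUMO of partner A at B3LYP-D3(BJ)/def2-SVP, 5.9 eV.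

The bond that carries H4 to carbon is the next thing to look at. The product end of the path has an H4-C6 distance of 1.11 Å at the product end of the path, and the optimised saddle structure, at the transition state, has an H4-C6 distance of 1.81 Å at the transition state. The forecast of 1.50 Å for H4-C6 proved 0.31 Å too short.

The boron end of the same hydrogen comes next. The path opens with a B4-H4 distance of 1.22 Å at the reactant end of the path, and the transition state has a B4-H4 distance of 1.30 Å at the transition state. The forecast of 1.40 Å for B4-H4 proved 0.10 Å too long, which counts as a hit.

What happens at H9 meanwhile? The path opens with an H9-N9 distance of 1.05 Å at the reactant end of the path, and the transition state has an H9-N9 distance of 1.34 Å at the transition state. On the side of N2, the transition state has an H9-N2 distance of 1.24 Å, and the product end of the path has an H9-N2 distance of 1.02 Å at the product end of the path.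

Bond orders and charges can now say how far each change has gone, and by bond order is meant the Wiberg bond order in the IAO basis, by charge the IAO charge, at B3LYP-D3(BJ)/def2-SVP. Between the partners, partner A has taken up 0.12 e of charge at the transition state, and partner B has given up 0.12 e of charge at the transition state.

At H9 the computed values are an H9-N2 bond order of 0.49 at the transition state and an H9-N9 bond order of 0.39. At H4 they are an H4-C6 bond order of 0.19 and a B4-H4 bond order of 0.75.

How far has each bond come along its own road? For the two bonds at H9, H9-N2 has covered 47% of the way to its product bond order, and H9-N9 has covered 49% of the way to its product bond order. For the two bonds at H4, H4-C6 has covered 20% of the way to its product bond order, and B4-H4 has covered 23% of the way to its product bond order. Along the path H9-N2 changes before H4-C6. The four forming and breaking bonds have made 35% of their change in bond order on average at the transition state. The blind forecast that the transition state would be central does not hold: the saddle point is early.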